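Start with what sits on the reacting atoms in `[CH:2]#[N+:9][S-:3].c1cncc([C:5]2=[CH:4]CCC2)c1>>c1cncc([C@:5]23CCC[C@H:4]2[S:3][N:9]=[CH:2]3)c1`. The step drawn here, read from left to right, is a 1,3-dipolar cycloaddition of a nitrile sulfide to an alkene.

The first molecule, `[CH:2]#[N+:9][S-:3]`, is a chain of three heavy atoms. C2 at one end carries a hydrogen and is triply bonded to N9. N9 stands in the middle with a formal plus charge, and S3 at the other end carries a formal minus charge. The second molecule, `[CH:4]1=[C:5](c2cccnc2)CCC1`, is a five-membered carbon ring with one double bond, C5-C4, and three methylene groups. The two alkene carbons differ as drawn. C5 carries a pyridine ring, attached through the carbon meta to the pyridine nitrogen, and C4 carries a hydrogen. Each of the two alkene carbons is also bonded to one methylene group of the carbon ring.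

Two bonds form. C2-C5 joins the hydrogen-bearing end of the chain to the alkene carbon that holds the pyridine ring, and S3-C4 joins the sulfur end to the alkene carbon that holds the hydrogen. C5-C4 drops to a single bond, and C2-N9, triple as drawn in the chain, is a double bond in the product, `[CH:2]1=[N:9][S:3][C@@H:4]2CCC[C@:5]12c1cccnc1`. New in the product is a five-membered ring of C2, N9, S3, C4 and C5, which shares C5-C4 with the carbon ring. C5 now bears four carbon neighbours, one of them in the pyridine ring, and C4 bears sulfur, hydrogen and two carbons. Both are drawn with a defined configuration.

Counted from the separated molecules: electronic energies, gas phase, geometries from B3LYP-D3(BJ)/def2-SVP throughout. From M06-2X/def2-TZVP to ωB97M-V/def2-TZVP this step's barrier goes from 8.9 kcal/mol to 7.4 kcal/mol: by -1.5 kcal/mol. Over 453 steps of the class, computed alike, that change has a median of -1.4 kcal/mol; its middle eight tenths run from -2.0 kcal/mol to -0.9 kcal/mol: this step lies inside that span. The barrier at M06-2X/def2-TZVP with the class's median added came within 0.6 kcal/mol of the barrier at ωB97M-V/def2-TZVP in eight of ten or more of these steps: allow for as much on a next step of the class. Tried on this step: 7.5 kcal/mol expected, 7.4 kcal/mol found at ωB97M-V/def2-TZVP: off by 0.1 kcal/mol, inside the allowance.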